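The bonds to be made in `CO[C:8]#[CH:1].CCO[BH:7]OCC>>CCO[B:7](OCC)/[CH:1]=[CH:8]/OC` are C1-B7 and C8-H7, and the bond to be broken is B7-H7. The step drawn here, read from left to right, is a hydroboration of an alkyne by a free monomeric borane, boron and hydrogen adding to one side over four centres. The alkyne `[CH:1]#[C:8]OC` is a terminal one: C1 carries one hydrogen atom, and C8 carries the oxygen of a methoxy group. The two ends of the triple bond thus differ as drawn. The borane `CCO[BH:7]OCC` has a neutral boron atom, B7, with three substituents: the hydrogen H7 and the oxygen atoms of two ethoxy groups. H7 is the atom that passes from boron to carbon, and it goes to the methoxy-bearing C8, while B7 goes to the terminal C1. In the product `CCO[B:7](/[CH:1]=[CH:8]/OC)OCC`, C1-C8 is drawn as a double bond where the alkyne has a triple bond. C1 now bears B7 and its original hydrogen, C8 bears the former H7 and the methoxy oxygen, and the drawing places B7 and the methoxy oxygen on opposite sides of that double bond. Geometries from B3LYP-D3(BJ)/def2-SVP; on them electronic energies in the gas phase, barriers from the separated molecules. -6.6 kcal/mol: by so much this step's barrier moves from B3LYP/def2-SVP, 30.6 kcal/mol, to B3LYP-D3(BJ)/def2-SVP, 24.0 kcal/mol. Eight of ten of the 67 steps of its class computed alike show a move between -8.1 kcal/mol and -5.0 kcal/mol, with a median of -6.1 kcal/mol: this step lies inside that span. Take the barrier at B3LYP/def2-SVP of a next step computed alike and add the median of its class; the barrier at B3LYP-D3(BJ)/def2-SVP should lie within 2.0 kcal/mol of that: the sum lay that near in eight of ten or more of the steps counted. This step's own barriers, 30.6 kcal/mol at B3LYP/def2-SVP and 24.0 kcal/mol at B3LYP-D3(BJ)/def2-SVP, differ by 6.6 kcal/mol; once the median is added the distance is 0.5 kcal/mol (the sum: 24.5 kcal/mol): within the allowance. This step belongs to the 67 steps counted.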